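Which groups sit on or next to the reacting atoms of `CC(=O)O[C:8]1=[CH:9][CH2:2][S:5](=O)(=O)[C@@H:4]1C>>CC(=O)O/[C:8]([CH:9]=[CH2:2])=[CH:4]\C.O=[S:5]=O`? The reactant is a ring of five atoms: C8, C9, C2, S5 and C4. S5 is a sulfur that carries two oxygens, each drawn with a double bond, and it is bonded to two ring carbons, C2 and C4. C2 is a methylene carbon with no substituent. C4 carries a hydrogen and a methyl group and is a stereocentre as drawn. C8, its neighbour in the ring, carries the acetoxy group through an oxygen. C9 carries a hydrogen, and it is joined to C8 by the one carbon-carbon double bond of the ring.

What leaves the ring? The small product is `O=[S:5]=O`, sulfur dioxide: S5 with its two oxygens and nothing else. Neither of the bonds from S5 to the ring carbons remains on the product side: C2-S5 breaks and C4-S5 breaks.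

What becomes of the four carbons left behind? They make up the open chain of `[CH2:2]=[CH:9]/[C:8](=[CH:4]/C)OC(C)=O`, running C2, C9, C8, C4. C2-C9 rises to a double bond, C8-C4 rises to a double bond, and C9-C8 drops to a single bond. The product is a diene with a methylene end at C2 and the methyl group on C4 at the other end. The acetoxy group stands on C8, an inner carbon of the chain. Neither the acetoxy group nor the methyl group changes its attachment: each stays on its carbon on both sides of the arrow.

How high is the saddle point on the way from the ring to the chain and sulfur dioxide?

Energies are electronic, at B3LYP-D3(BJ)/def2-SVP; the barrier is counted from the minimum at the reactant end of the path; each number in a solvent rests on single points at the gas-phase geometries and is set against the gas phase; 0.5 kcal/mol or less counts as about the same. The calculation gives this step a barrier of 18.9 kcal/mol in the gas phase.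

With the conductor-like model, acetonitrile raises the barrier by 0.5 kcal/mol; toluene raises it by 0.3 kcal/mol: both count as about the same as in the gas phase.

With SMD, acetonitrile raises the barrier by 0.5 kcal/mol; toluene raises it by 0.2 kcal/mol: both count as about the same as in the gas phase.

Which of the two continuum models is used, the conductor-like one or SMD, moves the barrier by no more than 0.5 kcal/mol for either solvent.

Charges are IAO charges. The labelled atoms are the ring atoms as drawn, C2, C4, C8, C9 and S5, and at them C2-S5 breaks, C4-S5 breaks, C2-C9 rises to a double bond, C8-C4 rises to a double bond and C9-C8 drops to a single bond. The labelled atoms bear 0.63 e less charge, whatever its sign, at the transition state than at the reactant end of the path. Take 100 steps computed alike whose labelled atoms bear over 0.10 e less charge, signs aside, at the transition state: acetonitrile in the conductor-like model lowers the barrier in 31 of them, leaves it about the same in 36 and raises it in 33; this step is among the 36 with about the same barrier; in SMD acetonitrile leaves this step's barrier about the same. On the same geometries the more reliable ωB97M-V/def2-TZVP gives this step a gas-phase barrier of 32.4 kcal/mol.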